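Exam question: in the step `CC(O)[CH:6]([OH:5])[C:1](O)=[O:4]>>CC(O)[C:6](=[O:5])[CH:1](O)[OH:4]`, which bonds change at which named atoms, and what barrier and what margin belong to a step of this kind? The reactant is a four-carbon carboxylic acid with a hydroxyl group on each of the two carbons beyond the acid carbon. C1 is the acid carbon, bearing the double-bonded O4 and an unlabelled hydroxyl group. C6, bonded directly to C1, bears H6 and the hydroxyl group made up of O5 and H5, and its other neighbour is a carbon carrying a methyl group and a hydroxyl group. In this step a carbon-hydrogen bond forms, a hydrogen-oxygen bond forms, a carbon-hydrogen bond breaks, a hydrogen-oxygen bond breaks, a carbon-oxygen single bond becomes a double bond and a carbon-oxygen double bond becomes a single bond; the steps of its class, steps that start from one molecule, taken from two public data sets and computed anew, all share this pattern of bonds between the same elements. The class takes in which changing bonds share an atom and leaves out all else in a structure; in size the members go up to 10 non-hydrogen atoms. Both changing hydrogens end up on the acid end of the molecule. The C6-H6 bond breaks and the C1-H6 bond forms, placing H6 on the acid carbon. The O5-H5 bond breaks and the O4-H5 bond forms, placing H5 on the oxygen of C1. C6-O5 rises to a double bond and C1-O4 drops to a single bond. At the saddle point the reacting atoms C1, H6, C6, O5, H5 and O4 form a ring of six atoms. In the product, C6 is a ketone carbon, and C1 bears the former H6 and two hydroxyl groups, one of them new. In this class one molecule passes through the saddle point; level, geometries and harmonic frequencies: B3LYP-D3(BJ)/def2-SVP; an ideal gas, 298.15 K, 1 atm; barriers count from the minimum at the reactant end of the path. A free energy of activation holds more than the electronic barrier: the changes in zero-point energy and thermal enthalpy, and the entropy change times minus the temperature. In free energy the barrier of this step reads 52.7 kcal/mol, in electronic energy 56.4 kcal/mol: they differ by the correction, -3.7 kcal/mol. In the 76 steps counted for this class the median correction is -3.2 kcal/mol, four in five from -4.3 kcal/mol to -2.5 kcal/mol; this step's correction lies inside that range. The rule to carry over: electronic barrier less 3.2 kcal/mol gives the barrier in free energy, within 1.1 kcal/mol for at least four in five counted steps. 56.4 kcal/mol less 3.2 kcal/mol leaves 53.2 kcal/mol; computed: 52.7 kcal/mol; the gap, 0.5 kcal/mol, lies inside the margin.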